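`[CH:2]#[N+:9][NH-:7].FC(F)(F)[C:8]#[N:5]>>FC(F)(F)[c:8]1[nH:7][n:9][cH:2][n:5]1`

`[CH:2]#[N+:9][NH-:7].COC[C:8]#[N:5]>>COC[c:8]1[nH:7][n:9][cH:2][n:5]1`

The two reactions shown share their class: either one, taken from left to right as drawn, is a 1,3-dipolar cycloaddition of a nitrile imine to a cyano group.

Notes to self. Same in both: the left-hand side holds the nitrile imine, with C2 triple-bonded to N9 and N9 bonded to N7; N9 carries the positive charge, and N7 carries the negative charge and a hydrogen. Beside it stands a molecule with a cyano group, C8 triple-bonded to N5. The right-hand side of each reaction is one uncharged molecule, a five-membered ring running C8, N7, N9, C2, N5. New on the right are two bonds, C2-N5 and N7-C8. Gone are the triple bonds C2-N9 and N5-C8; each of those atom pairs is still joined, now as ring neighbours. The one change between the reactions is the group on C8: the trifluoromethyl member has a trifluoromethyl group there, the methoxymethyl member a methoxymethyl group, attached through its methylene carbon. On both sides of each reaction, that group sits directly on C8, an atom whose bonds change.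

Lower means more negative or less positive, and a lower member is named only where the two differ by more than 1.0 kcal/mol; what is compared throughout is the electronic reaction energy in the gas phase; either member's reaction energy is a difference between the separate, relaxed molecules of the two sides: right-hand side less left-hand side; the same structures, those optimised at B3LYP-D3(BJ)/def2-SVP, are used at both levels.

The trifluoromethyl member's reaction energy at B3LYP-D3(BJ)/def2-SVP amounts to -90.4 kcal/mol, the methoxymethyl member's to -84.5 kcal/mol, so that the trifluoromethyl member lies 5.9 kcal/mol lower.

For the reaction energy at ωB97M-V/def2-TZVP the calculation returns -92.4 kcal/mol for the trifluoromethyl member and -86.4 kcal/mol for the methoxymethyl member; the trifluoromethyl member's reaction energy is the lower of the two, by 6.0 kcal/mol.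

Run the methoxymethyl member's reaction forwards and the trifluoromethyl member's backwards, on paper: the energy of that exchange is the methoxymethyl member's reaction energy less the trifluoromethyl member's.

Between B3LYP-D3(BJ)/def2-SVP and ωB97M-V/def2-TZVP the shifts in reaction energy are -2.0 kcal/mol for the trifluoromethyl member, -1.9 kcal/mol for the methoxymethyl member; with its sign, the difference is +5.9 kcal/mol before and +6.0 kcal/mol after the change, 0.1 kcal/mol apart.

The count for this class covers 30 pairs built from 34 reactions: a reaction energy shifts by 2.0 kcal/mol in the median, a difference by 0.6 kcal/mol (sizes only); eight in ten differences change by 1.1 kcal/mol at most; ranking is possible at B3LYP-D3(BJ)/def2-SVP for 20 pairs: at ωB97M-V/def2-TZVP the ranking comes out the same in 20, opposite in none, too close to call in none; this pair was itself counted.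

Looking ahead to the next pair of this class, the difference at B3LYP-D3(BJ)/def2-SVP serves as the estimate at ωB97M-V/def2-TZVP, to within 1.1 kcal/mol eight times out of ten; the lower member stays the lower in 20 of 20 pairs that can be ranked; for a single reaction energy the median shift is 2.0 kcal/mol, two times the difference's 0.6 kcal/mol or more; the 1.1 kcal/mol reflects how the differences scatter, not how accurate either level is.

Carried over unchanged, this pair's difference would be off by 0.1 kcal/mol, within the 1.1 kcal/mol allowed; the trifluoromethyl member stays the lower member, at B3LYP-D3(BJ)/def2-SVP and at ωB97M-V/def2-TZVP.

How often such an estimate holds was counted on some computed cases of the class; for further cases it may hold less often.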